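In `COC(C[CH2:4][C:3](=O)[N:5]=[N+:9]=[N-:8])OC>>COC(C[CH2:4][N:5]=[C:3]=O)OC.[N:9]#[N:8]` three bonds are made or broken: C4-N5 forms, and C4-C3 and N5-N9 break. Two other bonds stay in place and change order: C3-N5 rises to a double bond, and N9-N8 rises to a triple bond. The reactant `COC(C[CH2:4][C:3](=O)[N:5]=[N+:9]=[N-:8])OC` is an acyl azide. C3 carries the carbonyl oxygen, the methylene carbon C4 and the azide nitrogen N5, and the azide is a chain of three nitrogens, N5, N9 and N8, with a positive formal charge on N9 and a negative one on N8. At the other end of the carbon chain stands an acetal carbon with two methoxy groups, joined to C4 through a second methylene group. None of the bonds of that acetal end is among those that change, and it reappears intact in the isocyanate `COC(CCN=C=O)OC`.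

C4 is the atom that changes partner: it is bonded to C3 in the reactant and to N5 in the product, and it keeps its two hydrogens and its link to the rest of the chain. Along the backbone the reactant reads C4, C3, N5, and the product reads C4, N5, C3. N5 has two neighbours on each side of the arrow, C3 and N9 in the reactant, C3 and C4 in the product. C3 has three neighbours in the reactant and two in the product, the oxygen and N5, and it ends as the carbon of the isocyanate group, with a double bond on each side. N9 and N8 leave as `N#N`. One molecule gives two, and neither product carries a formal charge as drawn. All of this happens in the same step. How high is the saddle point that joins these structures?

Each number in a solvent rests on single points at the gas-phase geometries, in electronic energy at B3LYP-D3(BJ)/def2-SVP, and is set against the gas phase; the barrier is counted from the minimum at the reactant end of the path; up to 0.5 kcal/mol counts as about the same. The calculation gives this step a barrier of 35.8 kcal/mol in the gas phase. With the conductor-like model, acetonitrile lowers the barrier by 0.5 kcal/mol; toluene lowers it by 0.3 kcal/mol: both count as about the same as in the gas phase. With SMD, acetonitrile raises the barrier by 0.2 kcal/mol; toluene raises it by 0.3 kcal/mol: both count as about the same as in the gas phase. For acetonitrile SMD leaves the barrier 0.7 kcal/mol above the conductor-like model's, the larger of the two gaps between the models. Charges are IAO charges. The labelled atoms are the carbonyl carbon C3, the methylene carbon C4 bonded to it, the azide nitrogen N5 bonded to C3, the middle azide nitrogen N9 and the terminal azide nitrogen N8; at them C4-N5 forms, C4-C3 and N5-N9 break, C3-N5 rises to a double bond and N9-N8 rises to a triple bond. At the transition state the labelled atoms bear 0.41 e less charge, signs aside, than at the reactant end of the path. Of every 100 steps computed alike whose labelled atoms bear over 0.10 e less charge, signs aside, at the transition state, acetonitrile in the conductor-like model lowers the barrier in 31, leaves it about the same in 38 and raises it in 31: this step is one of the 38 with about the same barrier; in SMD acetonitrile leaves this step's barrier about the same. B3LYP-D3(BJ)/def2-SVP puts this step's gas-phase barrier too high: on the same geometries ωB97M-V/def2-TZVP gives 27.5 kcal/mol.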